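The drawn step is `CC[N:8]=[N+:9]=[N-:2].CN(C)/[CH:7]=[CH:3]/C#N>>CC[N:8]1[N:9]=[N:2][C@@H:7](N(C)C)[C@@H:3]1C#N`. In the azide the ethyl group sits on N8, N9 in the middle of the nitrogen chain bears the formal positive charge, and N2 at the open end bears the formal negative charge. In the alkene C7 carries a dimethylamino group and C3 carries a cyano group, and each of these two carbons keeps one hydrogen. On the right of the arrow, N8 with its ethyl group is bonded to C3, the carbon with the cyano group, and N2 is bonded to C7, the carbon with the dimethylamino group. N8-C3 forms and N2-C7 forms in the same step, so two new bonds close a ring through N8, N9, N2, C7 and C3. The drawn structures also show that N8-N9 drops to a single bond and that C3-C7 drops to a single bond. The step drawn here, read from left to right, is a 1,3-dipolar cycloaddition of an azide to an alkene.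

At the saddle point the reacting atoms form a ring of five atoms. That saddle point and the minima on both sides were optimised at B3LYP-D3(BJ)/def2-SVP, and every other level in this discussion is a single point on those geometries. Two questions stay open. How high is the barrier at each level? How far does that number differ from one level to another for this one saddle point? Here the level is B3LYP-D3(BJ)/def2-SVP in the gas phase, energies are told in electronic energy and a barrier is measured from the separated molecules, save where something else is named.

The opening comparison concerns a change of functional alone, with the basis set untouched. In electronic energy in the gas phase, the change from B3LYP-D3(BJ)/def2-SVP to PBE0-D3(BJ)/def2-SVP//B3LYP-D3(BJ)/def2-SVP moves the barrier, counted from the separated molecules, by 0.3 kcal/mol: the two values count as about the same. A third functional comes next, again on the same basis set. In electronic energy in the gas phase, the change from B3LYP-D3(BJ)/def2-SVP to ωB97X-D/def2-SVP//B3LYP-D3(BJ)/def2-SVP raises the barrier, counted from the separated molecules, by 3.7 kcal/mol. The remaining level keeps that third functional and takes another basis set. In electronic energy in the gas phase, the change from B3LYP-D3(BJ)/def2-SVP to ωB97X-D/def2-TZVP//B3LYP-D3(BJ)/def2-SVP raises the barrier, counted from the separated molecules, by 8.0 kcal/mol.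

Behind these shifts stand the barriers themselves. The barrier in electronic energy above the separated molecules in the gas phase, always with the saddle point and the minima on both sides as optimised at B3LYP-D3(BJ)/def2-SVP, comes to 20.6 kcal/mol at B3LYP-D3(BJ)/def2-SVP, 20.3 kcal/mol at PBE0-D3(BJ)/def2-SVP, 24.3 kcal/mol at ωB97X-D/def2-SVP and 28.6 kcal/mol at ωB97X-D/def2-TZVP.

What does each level give for the two sides of the step? The level of the optimisation returns a reaction energy that comes to -13.1 kcal/mol in electronic energy between the separate, relaxed molecules of the two sides at B3LYP-D3(BJ)/def2-SVP in the gas phase. The opening single point yields a reaction energy that comes to -20.1 kcal/mol in electronic energy between the separate, relaxed molecules of the two sides at PBE0-D3(BJ)/def2-SVP//B3LYP-D3(BJ)/def2-SVP in the gas phase. The next one gives a reaction energy that comes to -20.6 kcal/mol in electronic energy between the separate, relaxed molecules of the two sides at ωB97X-D/def2-SVP//B3LYP-D3(BJ)/def2-SVP in the gas phase. The remaining one gives a reaction energy that comes to -14.7 kcal/mol in electronic energy between the separate, relaxed molecules of the two sides at ωB97X-D/def2-TZVP//B3LYP-D3(BJ)/def2-SVP in the gas phase.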